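The bonds to be made and broken run between the labelled atoms of `C=CC[N+:1](=[CH2:6])[O-:3].CC/[CH:2]=[CH:5]/C=O>>C=CC[N:1]1[CH2:6][C@@H:2](CC)[C@H:5](C=O)[O:3]1`. The step drawn here, read from left to right, is a 1,3-dipolar cycloaddition of a nitrone to an alkene. Two bonds have to be made, C6-C2 and O3-C5, and none has to be broken outright: every pair of atoms joined on the left is still joined on the right.

The nitrone is `C=CC[N+:1](=[CH2:6])[O-:3]`. Its N1 carries the formal positive charge, a double bond to the methylene carbon C6, a single bond to O3, and an allyl group. O3 carries the formal negative charge. The carbon-carbon double bond of the allyl group has no label and stays as drawn.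

The alkene is `CC/[CH:2]=[CH:5]/C=O`, with its double bond between C2 and C5. C2 bears an ethyl group and one hydrogen. C5 bears the aldehyde group and one hydrogen. The ethyl and aldehyde groups are drawn trans across the double bond.

Across the arrow, the methylene carbon C6 joins C2, the end of the alkene with the ethyl group, and O3 joins C5, the end with the aldehyde. C6-N1 drops to a single bond, and C2-C5 drops to a single bond. N1 and O3 stay joined, and both lose their formal charges. At the saddle point the reacting atoms form a ring of five atoms, and the transition state is exo, with the aldehyde's carbonyl group s-cis to the reacting C2-C5 double bond.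

The product, `C=CC[N:1]1[CH2:6][C@@H:2](CC)[C@H:5](C=O)[O:3]1`, is an isoxazolidine, with a new five-membered ring in which C2 and C5 are now stereocentres.

Both barriers are electronic energies in the gas phase, counted from the separated molecules, on geometries from B3LYP-D3(BJ)/def2-SVP. The barrier of this step: 11.1 kcal/mol at M06-2X/def2-TZVP; 10.2 kcal/mol at ωB97M-V/def2-TZVP; the move, -0.9 kcal/mol. Of its class 299 steps are computed alike: for them that move has a median of -0.7 kcal/mol, and eight of ten lie between -1.3 kcal/mol and -0.2 kcal/mol: this step lies inside that span. For a next step of this class computed alike: add the class's median to the barrier at M06-2X/def2-TZVP and allow for 0.6 kcal/mol: so near the sum came to the barrier at ωB97M-V/def2-TZVP in eight of ten or more of these steps. This step's own sum, 10.4 kcal/mol, misses its barrier at ωB97M-V/def2-TZVP by 0.2 kcal/mol: within the allowance.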